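Two amino groups and two imine groups sit around the reacting atoms in `[H]/N=[C:3](C(C)=N)/[C:4](=[CH:7]\[NH2:6])[NH2:5]>>[H]/N=C(C)/[C:3](=N\[H])[CH:7]([C-:4]=[NH2+:5])[NH2:6]`. The steps of one class all share one pattern of changing bonds between the same elements; in this step a carbon-carbon bond forms, a carbon-carbon bond breaks, a carbon-nitrogen single bond becomes a double bond and a carbon-carbon double bond becomes a single bond; the members are steps that start from one molecule, taken from a public data set and computed anew. Of a structure only the changing bonds, and which of them have an atom in common, decide on membership; 10 non-hydrogen atoms is the largest member's size.

The reactant is an open chain with no ring and no formal charge as drawn. Its double bond C4-C7 carries an amino group at each end: N5 on C4, and N6 on C7, which also bears one hydrogen. C4 is also bonded to C3, an imine carbon whose nitrogen bears a hydrogen. The remaining substituent on C3 is a second imine carbon, which bears a methyl group, and its nitrogen bears a hydrogen as well.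

In the step, C3 changes partner: the new bond C3-C7 forms and C3-C4 breaks. C4-C7 drops to a single bond, and C4-N5 rises to a double bond. At the saddle point C3, C4 and C7 form a ring of three atoms, with N5 and N6 outside it.

In the product, C3 bears C7 in place of C4. C7 now has four neighbours: C3, C4, N6 and one hydrogen. C4 has two neighbours, C7 and N5, and carries a formal negative charge, while N5 holds two hydrogens and a formal positive charge.

Measured from the minimum at the reactant end of the path, the two barriers share one level, B3LYP-D3(BJ)/def2-SVP, which also gave geometries and harmonic frequencies; the gas counts as ideal, 1 atm, 298.15 K; in this class one molecule passes through the saddle point. A Gibbs free energy of activation adds to the electronic barrier the changes in zero-point energy, thermal enthalpy and, times minus the temperature, entropy. The electronic barrier of this step, 67.9 kcal/mol, becomes 66.1 kcal/mol in free energy: the correction amounts to -1.8 kcal/mol. 110 steps counted for the class: a median correction of -1.6 kcal/mol, four in five between -2.5 kcal/mol and -0.8 kcal/mol; this step's correction lies inside that range. With 1.6 kcal/mol taken off, the electronic barrier met the barrier in free energy within 0.9 kcal/mol in at least four of five counted steps; the same serves for a further step of the class. The rule's answer for this step is 66.3 kcal/mol, the calculated barrier 66.1 kcal/mol; they part by 0.2 kcal/mol: inside the margin.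

How often such an estimate holds was counted on some computed cases of the class; for further cases it may hold less often.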